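Begin at the reactant end, with every bond still as drawn. The starting material is `C=[C:4]([N:5](C)N)[CH:9](C)[C:8]#N`. C4 is the inner carbon of a terminal alkene and carries two things: the nitrogen N5, which also holds a methyl group and an amino group, and the carbon C9. C9 in turn holds a methyl group, a hydrogen and the cyano carbon C8. The products are the allene `C=[C:4]=[CH:9]C` and the cyanamide `C[N:5](N)[C:8]#N`.

Reading one side against the other gives the list of changes. N5-C8 forms, which hands the cyano group over to nitrogen. C9-C8 breaks, which frees that cyano group from carbon. N5-C4 breaks, which cuts the nitrogen off the alkene carbon. C9-C4, drawn single in the reactant, rises to a double bond in the allene. The four atoms C4, N5, C8 and C9 make up a ring of four atoms at the transition state, and the cyano group moves across it.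

That leaves several things open. How high is the climb for such a swap? Where on the path does the top lie? How do the three bonds stand at the top relative to one another? Does the change run in a single sweep or with a pause?

Two conventions come in here, ahead of any values. For everything that follows, bond orders are Wiberg bond orders in the IAO basis. Also, energies are given in electronic energy at B3LYP-D3(BJ)/def2-SVP in the gas phase, unless something else is named, and a barrier is counted from the minimum at the reactant end of the path.

The place to look now is the middle of the stretch, at the gap between N5 and C8 and at the two old bonds that hold the ring shut. In the calculation, 50% into the stretch of the path in which the bonds change, the electronic energy at B3LYP-D3(BJ)/def2-SVP in the gas phase stands at 66.3 kcal/mol above the minimum at the reactant end of the path; N5-C8 is 1.64 Å long (bond order 0.58), C9-C8 is 1.57 Å long (0.87), N5-C4 is 1.75 Å long (0.79).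

The next thing to ask is where the top lies. The answer from the path is that the transition state lies at 72% of the stretch of the path in which the bonds change. By the measure of the bonds, judged by how far the bond changes have come, the transition state is late. Its height is a barrier in electronic energy above the minimum at the reactant end of the path at B3LYP-D3(BJ)/def2-SVP in the gas phase that comes to 82.6 kcal/mol. A single-point energy on the same geometries gives a barrier in electronic energy above the minimum at the reactant end of the path at ωB97M-V/def2-TZVP//B3LYP-D3(BJ)/def2-SVP in the gas phase that comes to 88.8 kcal/mol.

Now the three bonds at the top, pair by pair. For the cyano carbon and its two partners, at the transition state, N5-C8 is further along than C9-C8. For the two bonds at nitrogen, N5-C8 and N5-C4 are about equally far along at the transition state. For the two bonds that are being given up, N5-C4 is further along than C9-C8 at the transition state.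

What about a pause on the way? The computed bond orders say that along the path the bonds change in one stage.

What remains is the product end. There the things to check are whether the cyanamide has its new bond in place and what still ties it to the allene carbons C4 and C9. On the computed path, 97% into the stretch of the path in which the bonds change, the electronic energy at B3LYP-D3(BJ)/def2-SVP in the gas phase stands at 59.9 kcal/mol above the minimum at the reactant end of the path; N5-C8 is 1.37 Å long (bond order 1.10), C9-C8 is 2.30 Å long (0.08), N5-C4 is 2.44 Å long (0.03).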